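How high is the barrier when this amide turns about its central bond? Begin with the drawing, and hold your answer until you have read it.

`OC(=O)c1cc([c:4](cc1)[NH:8][C:1]([C:6]([c:2]1cc2c(cc1)C(c1ccc(C)cc1)=CCC2(C)C)=[O:7])=[O:3])F`

Follow the labels along the chain. The ring carbon C2 holds C6, a ketone carbon carrying O7. C6 is bonded to C1, the amide carbon carrying O3, and C1 is bonded to N8. N8 holds H8 and the ring carbon C4, and that ring has a fluorine beside C4 and a carboxylic acid opposite it. The ring containing C2 is fused to a second ring, which has a pair of methyl groups on a single carbon and a methyl-bearing benzene ring on an alkene carbon. The moving part is C1-N8. The motion is a rotation around the carbon-nitrogen bond of an N-aryl amide. Now for the source of every number ahead. OrbMol v2 (a neural network potential) gave coordinates and energies. A forecaster worked from the drawing and the motion alone.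

The forecaster read the starting form as the usual secondary amide, kept flat by a contact from H8 to O7 across a small ring and by H8 sitting near the fluorine. Turning over, the forecaster reasoned, gave up the contact with O7 and pushed the aryl ring against C6 and its ketone, and the end had to lie clearly uphill, with some of the cost paid back as the ring and the keto group turned away. For the barrier, the forecaster weighed the lost overlap between the nitrogen lone pair and the carbonyl. The electron-poor aryl ring competed for that lone pair, which weakened the partial double bond compared with a simple alkyl amide. The adjacent ketone pulled electrons the other way and made the saddle costlier by leaving the carbonyl carbon poorly fed, and the lost contact added a little more. At the saddle, the forecaster pictured nitrogen as pyramidal and the axis stretched as its double-bond character went.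

What does the calculation give? Gas-phase electronic energy is meant, counted from the starting minimum. The answer to the opening question is a barrier of 20.5 kcal/mol. The path started from one initial conformer. The step ends 5.2 kcal/mol above its start. The ledger also holds 15.3 kcal/mol for the reverse step.

Where do the groups on N8 travel? In the starting form C4 stands on the side of O3, and in the final form H8 does. Take the torsions next, and read them as a pair. The torsion O3-C1-N8-H8 is about -175° in the starting form, 70° at the top of the barrier and about 10° in the final form. The torsion O3-C1-N8-C4 goes from about 0° in the starting form to -63° at the top of the barrier and to about 170° in the final form. At the top of the barrier both groups on N8 lean toward O3, one on each face of the carbonyl plane. Only one of the two ways over the top was followed.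

What does the axis itself do? C1-N8 runs from 1.36 Å through 1.44 Å at the top of the barrier to 1.37 Å. The angle sum at N8 moves from 360° through about 340° at the top of the barrier to 357°. At the top of the barrier C1-O3 comes to 1.20 Å; it is 1.21 Å in the starting form and 1.21 Å in the final form. And what becomes of the contact from H8 to O7? In the starting form the distance H8···O7 is 2.1 Å, at the top of the barrier 3.8 Å, in the final form 4.2 Å.

Does the motion stay on the axis? A turn about C6-C1 comes with the motion. The departure from flat about C6-C1 reads about 60° at the top of the barrier, against about 10° in the starting form and about 80° in the final form. N8-C4 turns as well on the way. The potential was built to copy ωB97M-V/def2-TZVPD. That is the yardstick you now hold against the forecast.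

How did the forecast fare? On the barrier the forecaster gave 16.0 kcal/mol, which is 4.5 kcal/mol too low. The forecast of 5.0 kcal/mol for end minus start ended up 0.2 kcal/mol too low. On the axis at the saddle point the forecaster named 1.43 Å, which is 0.01 Å too short.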